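The bonds in `C=[C:4]=[O:3].O=[C:6]=[CH:5]C(F)(F)F>>C=[C:4]1[O:3][C:6](=O)[C@@H:5]1C(F)(F)F`: C5-C4 forms, C6-O3 forms, C5-C6 drops to a single bond, and C4-O3 drops to a single bond. C4 and O3 sit in `C=[C:4]=[O:3]`; C5 and C6 sit in `O=[C:6]=[CH:5]C(F)(F)F`. The drawn product has a four-membered ring of C4, O3, C6 and C5, with a methylene end on C4, a carbonyl oxygen on C6 and the trifluoromethyl group on C5. As drawn, from left to right, this step is a [2+2] cycloaddition of two ketenes to a 4-alkylidene beta-lactone (the diketene type).

The saddle point and the minima on both sides were optimised at B3LYP-D3(BJ)/def2-SVP, in the gas phase. Every other level here is a single point on those geometries. Things to pin down for this step: How high is the barrier at the level of the optimisation? What do the other levels give on those structures? What does each level give for the reaction energy? And how far does each barrier differ from the one at the level of the optimisation?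

For all of this, barriers are counted from the separated molecules; unless something else is named they are given in electronic energy, in the gas phase, at B3LYP-D3(BJ)/def2-SVP. The calculation finds a 25.7 kcal/mol barrier in electronic energy above the separated molecules at B3LYP-D3(BJ)/def2-SVP in the gas phase for this step. Now the single points, one level at a time. The next number for my notes is a 30.3 kcal/mol barrier in electronic energy above the separated molecules at B3LYP/def2-SVP//B3LYP-D3(BJ)/def2-SVP in the gas phase. Staying with those structures, there is also a 28.0 kcal/mol barrier in electronic energy above the separated molecules at B3LYP/6-31G(d)//B3LYP-D3(BJ)/def2-SVP in the gas phase. Then comes a 26.2 kcal/mol barrier in electronic energy above the separated molecules at M06-2X/6-31G(d)//B3LYP-D3(BJ)/def2-SVP in the gas phase. The last barrier to write down is a 27.5 kcal/mol barrier in electronic energy above the separated molecules at ωB97X-D/def2-SVP//B3LYP-D3(BJ)/def2-SVP in the gas phase.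

Now the product side, with the drawn product set against the two starting ketenes. The optimisation's own structures give a reaction energy in electronic energy between the separate, relaxed molecules of the two sides at B3LYP-D3(BJ)/def2-SVP in the gas phase that comes to -26.4 kcal/mol. Taking the levels in the order used for the barriers, the next entry is a reaction energy in electronic energy between the separate, relaxed molecules of the two sides at B3LYP/def2-SVP//B3LYP-D3(BJ)/def2-SVP in the gas phase that comes to -22.5 kcal/mol. After that I have a reaction energy in electronic energy between the separate, relaxed molecules of the two sides at B3LYP/6-31G(d)//B3LYP-D3(BJ)/def2-SVP in the gas phase that comes to -24.3 kcal/mol. Then comes a reaction energy in electronic energy between the separate, relaxed molecules of the two sides at M06-2X/6-31G(d)//B3LYP-D3(BJ)/def2-SVP in the gas phase that comes to -31.4 kcal/mol. The last entry is a reaction energy in electronic energy between the separate, relaxed molecules of the two sides at ωB97X-D/def2-SVP//B3LYP-D3(BJ)/def2-SVP in the gas phase that comes to -31.1 kcal/mol.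

Now the shifts of the barrier, in that same order of levels. Going from B3LYP-D3(BJ)/def2-SVP to B3LYP/def2-SVP//B3LYP-D3(BJ)/def2-SVP, in electronic energy in the gas phase, raises the barrier, counted from the separated molecules, by 4.6 kcal/mol. Next, going from B3LYP-D3(BJ)/def2-SVP to B3LYP/6-31G(d)//B3LYP-D3(BJ)/def2-SVP, in electronic energy in the gas phase, raises the barrier, counted from the separated molecules, by 2.3 kcal/mol. Then, going from B3LYP-D3(BJ)/def2-SVP to M06-2X/6-31G(d)//B3LYP-D3(BJ)/def2-SVP, in electronic energy in the gas phase, moves the barrier, counted from the separated molecules, by 0.5 kcal/mol, which counts as about the same. Finally, going from B3LYP-D3(BJ)/def2-SVP to ωB97X-D/def2-SVP//B3LYP-D3(BJ)/def2-SVP, in electronic energy in the gas phase, raises the barrier, counted from the separated molecules, by 1.8 kcal/mol.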